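Start with what sits on the reacting atoms in `CC(=O)Oc1cccc([C:8]#[N+:4][S-:6])c1.Cl[C:9]#[CH:7]>>CC(=O)Oc1cccc(-[c:8]2[n:4][s:6][cH:7][c:9]2Cl)c1`: C8 carries a benzene ring, C9 carries a chlorine atom, and C7 carries a hydrogen atom. The step drawn here, read from left to right, is a 1,3-dipolar cycloaddition of a nitrile sulfide to an alkyne.

Two molecules stand on the left. The nitrile sulfide `CC(=O)Oc1cccc([C:8]#[N+:4][S-:6])c1` has a chain of C8, N4 and S6, with a triple bond between C8 and N4, a formal plus charge on N4 and a formal minus charge on S6. Its benzene ring also bears an acetate ester, joined through oxygen at the position meta to the ring carbon that holds C8. The alkyne `[CH:7]#[C:9]Cl` is chloroacetylene, with a triple bond between C9 and C7.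

One molecule stands on the right: `CC(=O)Oc1cccc(-[c:8]2[n:4][s:6][cH:7][c:9]2Cl)c1`, an isothiazole that carries the aryl group and a chlorine atom and has no formal charges. The product holds a five-membered ring of three carbons, one nitrogen and one sulfur. C8-C9 forms between the aryl-bearing carbon and the chlorine-bearing carbon, so the aryl group and the chlorine stand on neighbouring ring carbons. S6-C7 forms between the sulfur and the hydrogen-bearing carbon. No bond breaks as drawn. C8-N4 is a triple bond on the left and a ring bond on the right, and C9-C7 likewise is a triple bond on the left and a ring bond on the right.

By reaction energy is meant the difference between the separate, relaxed molecules of the two sides; the geometries come from B3LYP-D3(BJ)/def2-SVP and stay the same at both levels; all energies are electronic energies in the gas phase. From B3LYP-D3(BJ)/def2-SVP to B3LYP-D3(BJ)/def2-TZVP this step's reaction energy goes from -84.2 kcal/mol to -81.7 kcal/mol; the shift is +2.5 kcal/mol. Among the 396 steps counted for this class, the median shift is +3.0 kcal/mol, with eight of ten between +1.8 kcal/mol and +4.3 kcal/mol; this step, one of those counted, lies inside that span. For a further step of this class, the estimate of the reaction energy at B3LYP-D3(BJ)/def2-TZVP is the value at B3LYP-D3(BJ)/def2-SVP plus 3.0 kcal/mol; 1.3 kcal/mol is the margin, as far as that span reaches from the median; the margin is on the shift between the two levels alone, not on how accurate either level is. This step by the rule: -84.2 kcal/mol plus 3.0 kcal/mol comes to -81.2 kcal/mol; at B3LYP-D3(BJ)/def2-TZVP the calculation gives -81.7 kcal/mol, a gap of 0.5 kcal/mol, inside the margin.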